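A: Look at the step as drawn, `COC(=O)[C:7]1=[C:2](C=O)[C@@H:9]2CC[C@H:4]1[C:3]2=[O:5]>>COC(=O)[C:7]1=[CH:4]CC[CH:9]=[C:2]1C=O.[C-:3]#[O+:5]`. The ester group sits on C7, the aldehyde group sits on C2, and the ketone carbon C3 is bonded to both C9 and C4, two ring carbons that each carry one hydrogen. Two methylene groups link C9 and C4 by the other route.

B: Which bonds have to change?

A: C9-C3 and C4-C3 break, and C3 leaves with O5 as carbon monoxide. C9-C2 rises to a double bond, C7-C4 rises to a double bond, C3-O5 rises to a triple bond, and C2-C7 drops to a single bond. That leaves a six-membered carbon ring with the ester and aldehyde groups on neighbouring atoms. The step drawn here, read from left to right, is a cheletropic loss of carbon monoxide from a cyclic ketone to a diene.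

B: Where was the geometry found?

A: The saddle point and the minima on both sides were optimised at B3LYP-D3(BJ)/def2-SVP, in gas phase. Every other level here is a single point on those geometries.

B: Two things are open, then. How high is the barrier at the geometry's own level, and how far does that number differ from level to level?

A: Barriers are counted from the reactant at its lowest located minimum; unless something else is named they are given in electronic energy, in the gas phase, at B3LYP-D3(BJ)/def2-SVP. For the geometry's own level the calculation arrives at a barrier of 33.5 kcal/mol in electronic energy above the reactant at its lowest located minimum at B3LYP-D3(BJ)/def2-SVP in the gas phase. The step also carries a 12.1 kcal/mol reaction energy in electronic energy between the separate, relaxed molecules of the two sides at B3LYP-D3(BJ)/def2-SVP in the gas phase.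

B: Take the dispersion term next. What comes from B3LYP/def2-SVP?

A: The single point there yields a barrier of 34.3 kcal/mol in electronic energy above the reactant at its lowest located minimum at B3LYP/def2-SVP//B3LYP-D3(BJ)/def2-SVP in the gas phase. Beside it stands an 8.0 kcal/mol reaction energy in electronic energy between the separate, relaxed molecules of the two sides at B3LYP/def2-SVP//B3LYP-D3(BJ)/def2-SVP in the gas phase. At B3LYP-D3(BJ)/def2-SVP, in electronic energy, the D3(BJ) dispersion term moves the barrier, counted from the reactant at its lowest located minimum, by 0.8 kcal/mol, which counts as about the same.

B: Now another basis set. What comes from B3LYP-D3(BJ)/def2-TZVP?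

A: Here the step has a barrier of 31.0 kcal/mol in electronic energy above the reactant at its lowest located minimum at B3LYP-D3(BJ)/def2-TZVP//B3LYP-D3(BJ)/def2-SVP in the gas phase. Its companion is a 6.4 kcal/mol reaction energy in electronic energy between the separate, relaxed molecules of the two sides at B3LYP-D3(BJ)/def2-TZVP//B3LYP-D3(BJ)/def2-SVP in the gas phase. Going from B3LYP-D3(BJ)/def2-SVP to B3LYP-D3(BJ)/def2-TZVP//B3LYP-D3(BJ)/def2-SVP, in electronic energy in the gas phase, lowers the barrier, counted from the reactant at its lowest located minimum, by 2.5 kcal/mol.

B: And another functional on that basis set, M06-2X/def2-TZVP?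

A: The step shows a barrier of 33.8 kcal/mol in electronic energy above the reactant at its lowest located minimum at M06-2X/def2-TZVP//B3LYP-D3(BJ)/def2-SVP in the gas phase. With it comes a 5.5 kcal/mol reaction energy in electronic energy between the separate, relaxed molecules of the two sides at M06-2X/def2-TZVP//B3LYP-D3(BJ)/def2-SVP in the gas phase. Going from B3LYP-D3(BJ)/def2-SVP to M06-2X/def2-TZVP//B3LYP-D3(BJ)/def2-SVP, in electronic energy in the gas phase, moves the barrier, counted from the reactant at its lowest located minimum, by 0.3 kcal/mol, which counts as about the same.

B: Last, what comes from ωB97X-D/def2-SVP?

A: That single point yields a barrier of 41.2 kcal/mol in electronic energy above the reactant at its lowest located minimum at ωB97X-D/def2-SVP//B3LYP-D3(BJ)/def2-SVP in the gas phase. Next to it stands a 15.4 kcal/mol reaction energy in electronic energy between the separate, relaxed molecules of the two sides at ωB97X-D/def2-SVP//B3LYP-D3(BJ)/def2-SVP in the gas phase. Going from B3LYP-D3(BJ)/def2-SVP to ωB97X-D/def2-SVP//B3LYP-D3(BJ)/def2-SVP, in electronic energy in the gas phase, raises the barrier, counted from the reactant at its lowest located minimum, by 7.7 kcal/mol.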